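In `C[C:6](=[CH2:8])[C:7](C)=[CH2:2].CC[C:5](C)=[S:3]>>CC[C@:5]1(C)[CH2:8][C:6](C)=[C:7](C)[CH2:2][S:3]1`, few groups sit on the reacting atoms. C6 and C7, the two inner carbons of the diene `[CH2:8]=[C:6](C)[C:7](=[CH2:2])C`, each bear a methyl group, while its end carbons C8 and C2 are unsubstituted methylene carbons. The thiocarbonyl carbon C5 of `CC[C:5](C)=[S:3]` bears a methyl group and an ethyl group, and S3 carries no substituent. The step drawn here, read from left to right, is a hetero-Diels-Alder reaction of a diene with a thiocarbonyl compound.

Two bonds form, C8-C5 and C2-S3. C5-S3 drops to a single bond, as do C8-C6 and C7-C2, and C6-C7 rises to a double bond. The product `CC[C@:5]1(C)[CH2:8][C:6](C)=[C:7](C)[CH2:2][S:3]1` is a six-membered ring of C5, C8, C6, C7, C2 and S3, with the new double bond between the two methyl-bearing carbons. At the saddle point the reacting atoms form a ring of six atoms, and the transition state is exo, with the ethyl group as the reference group.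

The saddle point and the minima on both sides were optimised at B3LYP-D3(BJ)/def2-SVP, and every other level in this account is a single point on those structures. How high is the barrier for this step, what is the reaction energy, and how far do these numbers differ from level to level?

For the optimised structures themselves, here the level is B3LYP-D3(BJ)/def2-SVP in the gas phase, energies are told in electronic energy and a barrier is measured from the separated molecules, save where something else is named. The calculation assigns the step a 6.5 kcal/mol barrier in electronic energy above the separated molecules at B3LYP-D3(BJ)/def2-SVP in the gas phase. Between the two sides stands a -36.5 kcal/mol reaction energy in electronic energy between the separate, relaxed molecules of the two sides at B3LYP-D3(BJ)/def2-SVP in the gas phase.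

The first single point keeps the functional and takes another basis set, which yields a 10.3 kcal/mol barrier in electronic energy above the separated molecules at B3LYP-D3(BJ)/def2-TZVP//B3LYP-D3(BJ)/def2-SVP in the gas phase. The same single point gives a -30.0 kcal/mol reaction energy in electronic energy between the separate, relaxed molecules of the two sides at B3LYP-D3(BJ)/def2-TZVP//B3LYP-D3(BJ)/def2-SVP in the gas phase. In electronic energy in the gas phase, the change from B3LYP-D3(BJ)/def2-SVP to B3LYP-D3(BJ)/def2-TZVP//B3LYP-D3(BJ)/def2-SVP raises the barrier, counted from the separated molecules, by 3.8 kcal/mol.

A different functional on a different basis set comes next, with an 11.4 kcal/mol barrier in electronic energy above the separated molecules at M06-2X/6-311+G(d,p)//B3LYP-D3(BJ)/def2-SVP in the gas phase. For the two sides, this single point gives a -36.7 kcal/mol reaction energy in electronic energy between the separate, relaxed molecules of the two sides at M06-2X/6-311+G(d,p)//B3LYP-D3(BJ)/def2-SVP in the gas phase. In electronic energy in the gas phase, the change from B3LYP-D3(BJ)/def2-SVP to M06-2X/6-311+G(d,p)//B3LYP-D3(BJ)/def2-SVP raises the barrier, counted from the separated molecules, by 4.9 kcal/mol.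

The remaining single point brings in another functional again and returns a 15.3 kcal/mol barrier in electronic energy above the separated molecules at ωB97X-D/def2-TZVP//B3LYP-D3(BJ)/def2-SVP in the gas phase. Its figure for the two sides is a -35.9 kcal/mol reaction energy in electronic energy between the separate, relaxed molecules of the two sides at ωB97X-D/def2-TZVP//B3LYP-D3(BJ)/def2-SVP in the gas phase. In electronic energy in the gas phase, the change from B3LYP-D3(BJ)/def2-SVP to ωB97X-D/def2-TZVP//B3LYP-D3(BJ)/def2-SVP raises the barrier, counted from the separated molecules, by 8.8 kcal/mol.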